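`C[C:7]1(C)[CH:1]=[CH:3][C:8](c2cccc(C#N)c2)=[CH:6][S:2]1`

Reading the drawing: C7 carries two methyl groups and is the saturated ring carbon, with S2 on one side and C1 on the other. C6, the other neighbour of S2, carries one hydrogen. C8, next along from C6, carries a phenyl ring with a cyano group meta to the point of attachment. C1 and C3 carry one hydrogen each. The reaction as drawn: `C[C:7]1(C)[CH:1]=[CH:3][C:8](c2cccc(C#N)c2)=[CH:6][S:2]1>>C[C:7](C)=[CH:1]/[CH:3]=[C:8](/c1cccc(C#N)c1)[CH:6]=[S:2]`. The reactant is a six-membered ring of one sulfur and five carbons. Its two double bonds lie between C1 and C3 and between C8 and C6, and the link C3-C8 joins them. The product is an open-chain isomer: same atoms, one ring fewer. The only sigma bond that goes is S2-C7: it breaks, and the ring opens. In the same step the double bonds move along the chain. C1-C3 drops to a single bond, and C8-C6 drops to a single bond. C7-C1 rises to a double bond, which gives C7 an alkene end with its neighbour C1. C3-C8 rises to a double bond in the middle of the chain. S2-C6 rises to a double bond, and S2, now bound to C6 alone, is a thiocarbonyl sulfur at the chain end.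

This reaction's class has a card (a summary in numbers, counted over reactions of one class), which rests on 37 reactions of our own computing; each is, as drawn, a six-electron ring opening of a 2H-thiopyran, in which the bond from sulfur to the saturated ring carbon breaks, to an open-chain thiocarbonyl compound with a cis middle double bond; without exception they start from 2,2-dimethyl-2H-thiopyran, a 2,2-dimethyl-2H-thiopyran with one further group at position 3, 4, 5 or 6, or a 2H-thiopyran whose only group stands at position 6. At ωB97M-V/def2-TZVP//B3LYP-D3(BJ)/def2-SVP in the gas phase, all energies are electronic; a barrier counts from the minimum at the reactant end of the path. 31.6 kcal/mol is the card's median barrier, and 30.2 kcal/mol to 32.4 kcal/mol holds eight of ten of its barriers. The card checks itself: one member is left out and estimated by the median of the rest, and so each in turn; the mean miss is 1.2 kcal/mol, and 89% of the members are met within two kcal/mol. Made without this reaction, the estimate is 31.5 kcal/mol. This reaction's barrier from the calculation itself is 31.9 kcal/mol. That lies inside the span of the card's middle eight tenths. The estimate stands 0.4 kcal/mol too low, which is smaller than the 1.2 kcal/mol that the card errs by on the mean. At the saddle point, for S2-C7 the card's middle eight tenths run from 2.61 Å to 2.70 Å, the card's estimate is 2.65 Å, the calculated length 2.69 Å.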